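Bonds to make and break, by label, for `COC(=O)[C:2](/[CH:4]=[N:3]/c1ccoc1)=[N+:1]=[N-:8]>>COC(=O)[c:2]1[cH:4][n:3](-c2ccoc2)[n:8][n:1]1`: N3-N8 is the one new bond, and as drawn no bond is lost outright. The rest of the step is a change of bond orders along one chain of atoms.

Start with the reactant, `COC(=O)[C:2](/[CH:4]=[N:3]/c1ccoc1)=[N+:1]=[N-:8]`. Read it as an open chain of five atoms: N8, N1, C2, C4, N3, in that order. N8 is the terminal nitrogen of the diazo group and carries the formal minus charge. N1 is the inner nitrogen, carries the formal plus charge and is double-bonded to C2. C2 is the diazo carbon. C4 is a CH carbon, bonded to C2 on one side and double-bonded to N3 on the other. N3 is the imine nitrogen.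

The two ends of the chain are N8 and N3. Joining them gives the product, `COC(=O)[c:2]1[cH:4][n:3](-c2ccoc2)[n:8][n:1]1`, with a five-membered ring of C2, C4, N3, N8 and N1 and with all formal charges gone. As drawn, from left to right, this step is a ring closure of an alpha-diazoimine to a 1,2,3-triazole.

Now the account of the step, using a drawing of the ring with localised bonds. N3-N8 forms. N3-C4 drops to a single bond. C4-C2 rises to a double bond. C2-N1 drops to a single bond. N1-N8 is drawn as the outer bond of the diazo group in the reactant and as a ring bond in the product.

Next, what sits on these atoms. C2 bears the methyl ester group, attached through its carbonyl carbon, and keeps it in the product. C4 bears one hydrogen. N3 bears a furan ring, attached through the ring carbon one atom removed from the ring oxygen; the furan atoms carry no labels, and the drawing leaves that ring as it is. N8 and N1 bear nothing beyond their bonds within the chain. So in the product the ester group sits on the ring carbon next to N1, the hydrogen on the ring carbon next to N3, and the furan ring on the ring nitrogen next to N8.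

At B3LYP-D3(BJ)/def2-SVP in the gas phase: electronic energies, counted from the minimum at the reactant end of the path; a bond's progress is the share made of its change in Wiberg bond order between the path's two ends. The barrier comes to 7.8 kcal/mol, the reaction energy to -12.0 kcal/mol. The saddle point has N3-N8 at 2.18 Å (bond order 0.35). The 88 steps of its class, computed alike, have a median of 20% for how far the forming bond has come at the saddle point, and eight of ten lie between 16% and 23%; here it is 26%: this step lies over the upper end of that span. Of these steps the half with a reaction energy of -20.4 kcal/mol or under has its saddle points at a median of 19%, the other half at 22%: in this class the bonds have come less far at the saddle points of the more downhill steps; this step is of the less downhill half. Beside two other classes computed alike, from the most downhill on, each with its median reaction energy and the median of how far the bonds have come at its saddle points: a 1,3-dipolar cycloaddition of a sulfine (a thiocarbonyl oxide) to an alkyne, 695 steps: -56.6 kcal/mol, 30%; this step's class, 88 steps: -20.4 kcal/mol, 20%; a 1,5-shift of an acyl group between the two oxygens of an enol ester of a 1,3-dicarbonyl compound, 213 steps: +0.2 kcal/mol, 50%. A next step of this step's class has 4 points to allow for around the class's median: eight of ten or more of its steps keep within that; less far the more downhill that next step is. At the more reliable ωB97M-V/def2-TZVP the median reaction energy for the 1,3-dipolar cycloaddition of a sulfine to an alkyne would be about -49 kcal/mol in place of -56.6 kcal/mol.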